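A: Read `C[C:3](/[N:1]=[CH:4]/O)=[N+:9]=[N-:6]` as drawn. C3 carries a methyl group, the diazo unit N9 and N6, and the imine nitrogen N1. C4 carries a hydroxyl group and a hydrogen.
B: And the product?
A: `C[C:3]1=[N:1][CH:4](O)[N:6]=[N:9]1`, a ring of five atoms as drawn. C4-N6 forms. C4-N1 and C3-N9 drop to single bonds, and C3-N1 rises to a double bond.
B: What did the forecaster make of it, seeing only the structures?
A: The forecaster pictured a pericyclic closure of six electrons. It reasoned that the terminal nitrogen attacks an electrophilic imine carbon and that the ring product should be strongly stabilised. The forecaster thought the hydroxyl group would make the closure somewhat costlier, and it reasoned that some rotation about the link from C3 to N1 would be folded into the climb. The barrier was therefore expected to stay easy to cross. The forecaster reasoned that the new bond would be only partly made at the saddle point, so its length should still exceed that of a finished bond.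
B: Then the geometry. How long is the new bond at the saddle point?
A: The optimised structure has C4-N6 measuring 2.32 Å at the transition state, against C4-N6 measuring 1.51 Å at the product end of the path.
B: On that distance: the blind forecast of 2.05 Å for C4-N6 at the transition state came out 0.27 Å too short. How far has the bond come?
A: A convention beforehand: bond orders are Wiberg bond orders in the IAO basis and charges are IAO charges, at B3LYP-D3(BJ)/def2-SVP. The analysis shows C4-N6 with a bond order of 0.32 at the transition state, and C4-N6 stands at 29% of its change in bond order.
B: Where does that place the saddle point?
A: The transition state is early, and along the path the bonds change in one stage.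
B: Now the energy. What is the convention?
A: For every energy here, barriers are counted from the minimum at the reactant end of the path; unless something else is named they are given in electronic energy, in the gas phase, at ωB97M-V/def2-TZVP//B3LYP-D3(BJ)/def2-SVP. The closure has to cross a 19.2 kcal/mol barrier in electronic energy above the minimum at the reactant end of the path at ωB97M-V/def2-TZVP//B3LYP-D3(BJ)/def2-SVP in the gas phase.
B: The blind forecast of 12.0 kcal/mol for the barrier in electronic energy above the minimum at the reactant end of the path at ωB97M-V/def2-TZVP//B3LYP-D3(BJ)/def2-SVP in the gas phase came out 7.2 kcal/mol too low.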